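How high is the climb that closes this ring? I start from the drawing: `C[N+:8](=[CH2:3])[C-:5](C=O)[CH:9]=[O:6]>>C[N:8]1[CH2:3][O:6][CH:9]=[C:5]1C=O`. The step drawn here, read from left to right, is a ring closure of an acyl azomethine ylide to a 4-oxazoline.

I take the left side atom by atom. C3 is a methylene end, double-bonded to N8. N8 carries a methyl group and the formal plus charge. C5 carries the formal minus charge and two carbonyl groups. One of these is C9 with its oxygen O6. The other keeps its drawn bonds from start to finish. The right side holds a ring of five atoms.

Now the bonds. One bond forms, C3-O6, and nothing breaks as drawn. In the same step, N8-C3 drops to a single bond, C5-C9 rises to a double bond, and C9-O6 drops to a single bond.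

So I have three things to settle. How long is the new bond at the saddle point? How has the bonding around it shifted there? What happens to the charge on the two atoms that meet?

I take the length now. The optimised structure has C3-O6 at 1.95 Å at the transition state, against C3-O6 at 1.43 Å at the product end of the path. At the transition state, the carbonyl group that stays outside the ring is s-trans to the forming C5-C9 double bond.

Next, the bonding. Bond orders are Wiberg bond orders in the IAO basis and charges are IAO charges, at B3LYP-D3(BJ)/def2-SVP. The new bond shows a C3-O6 bond order of 0.44 at the transition state, and C3-O6 stands at 41% of its change in bond order. The neighbouring bonds carry an N8-C3 bond order of 1.41, a C5-C9 bond order of 1.41 and a C9-O6 bond order of 1.44. Where does that place the saddle point on the path? This is a central transition state.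

Then the charges. The methylene carbon goes from -0.17 e on C3 at the reactant end of the path to -0.01 e on C3 at the transition state. The oxygen goes from -0.45 e on O6 at the reactant end of the path to -0.41 e on O6 at the transition state.

Now the climb itself. Energies are given in enthalpy at PBE0-D3(BJ)/def2-TZVP//B3LYP-D3(BJ)/def2-SVP in the gas phase, unless something else is named, and a barrier is counted from the reactant at its lowest located minimum. Closing the ring costs a 6.9 kcal/mol barrier in enthalpy above the reactant at its lowest located minimum at PBE0-D3(BJ)/def2-TZVP//B3LYP-D3(BJ)/def2-SVP in the gas phase. Where does the step end? It ends with a -3.9 kcal/mol reaction energy in enthalpy between the separate, relaxed molecules of the two sides at PBE0-D3(BJ)/def2-TZVP//B3LYP-D3(BJ)/def2-SVP in the gas phase.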